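Made and broken in `COC(OC)[C:2](=[CH2:8])[CH2:9][S@@:3](C)=[O:6]>>COC(OC)[C:2]([CH2:8][O:6][S:3]C)=[CH2:9]`: C8-O6 forms and C9-S3 breaks. As drawn, from left to right, this step is a [2,3]-sigmatropic rearrangement of an allylic sulfoxide or selenoxide (the Mislow-Evans type).

Now the reactant, atom by atom. C2 is an alkene carbon with no hydrogen on it, and its three neighbours are C8, C9 and the carbon of a dimethoxymethyl group. That group is an acetal carbon bearing two methoxy groups and one hydrogen, and the drawn change leaves it untouched. C8 is the methylene end of the double bond, with two hydrogens. C9 is a methylene as well, singly bonded to C2 and to S3. S3 is the sulfoxide sulfur: it bears C9, a methyl group and O6, and it is drawn with a defined configuration. O6 is bound to S3 alone, doubly as drawn. The reacting chain runs O6, S3, C9, C2, C8, and its two ends, O6 and C8, are the atoms that meet. Neither molecule has a ring as drawn, and neither carries a formal charge. Reactant and product are isomers: no atom enters or leaves.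

At the saddle point the reacting atoms form a ring of five atoms: O6, S3, C9, C2 and C8. In the same step C2-C9 rises to a double bond, while C8-C2 and S3-O6 each drop to a single bond.

What is new in the product `[CH2:9]=[C:2]([CH2:8][O:6][S:3]C)C(OC)OC`: C8 now bears O6, O6 links C8 to S3, C9 is the methylene end of the double bond on C2, and S3 bears just O6 and the methyl group, with no configuration drawn.

Geometries from B3LYP-D3(BJ)/def2-SVP; on them electronic energies in the gas phase, barriers from the reactant at its lowest located minimum. This step's barrier is 23.9 kcal/mol at M06-2X/def2-TZVP and 25.1 kcal/mol at ωB97M-V/def2-TZVP: it moves by +1.2 kcal/mol. Among the 63 steps of its class computed alike the median move is +0.4 kcal/mol; between -0.3 kcal/mol and +1.0 kcal/mol lie eight of ten: this step lies over the upper end of that span. A small median move, +0.4 kcal/mol: what counts on a next step of this class computed alike is the allowance, 0.7 kcal/mol around the barrier at M06-2X/def2-TZVP with the median added: it held in eight of ten or more of these steps. This step's own sum, 24.3 kcal/mol, misses its barrier at ωB97M-V/def2-TZVP by 0.8 kcal/mol: more than the allowance; taken as it is, the barrier at M06-2X/def2-TZVP misses that at ωB97M-V/def2-TZVP by 1.2 kcal/mol; this step is one of the 63 steps counted.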